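`C[C:6]#[N+:9][O-:1].CC(C)(Br)[CH:5]=[O:8]`

The ring of reacting atoms at the saddle point has five members, C6, N9, O1, C5 and O8, drawn from the two molecules of this reaction: `C[C:6]#[N+:9][O-:1].CC(C)(Br)[CH:5]=[O:8]>>CC(C)(Br)[C@@H:5]1[O:1][N:9]=[C:6](C)[O:8]1`. As drawn, from left to right, this step is a 1,3-dipolar cycloaddition of a nitrile oxide to a carbonyl group. The nitrile oxide `C[C:6]#[N+:9][O-:1]` carries a methyl group on C6, which is triply bonded to N9; N9 bears a positive formal charge and its neighbour O1 a negative one. The aldehyde `CC(C)(Br)[CH:5]=[O:8]` has a double bond between C5 and O8, and C5 bears one hydrogen and a carbon that holds two methyl groups and a bromine atom. Two bonds form: C6-O8 joins the nitrile carbon to the carbonyl oxygen, and O1-C5 joins the oxygen of the nitrile oxide to the carbonyl carbon. C6-N9 drops to a double bond, and O8-C5 drops to a single bond. New in the product `CC(C)(Br)[C@@H:5]1[O:1][N:9]=[C:6](C)[O:8]1` is a ring of five atoms that closes through both oxygens, with C5 now a stereocentre bearing two oxygens, and with no formal charge left on N9 or O1. The two barriers are taken from the separated molecules; one level serves throughout, B3LYP-D3(BJ)/def2-SVP in the gas phase, for geometries and harmonic frequencies too; in this class two molecules meet at the saddle point. The zero-point energy is the vibrational energy left at absolute zero; the saddle point's share less the starting point's is added to the electronic barrier. This step has an electronic barrier of 7.0 kcal/mol; with zero-point energy it stands at 8.1 kcal/mol: a correction of +1.1 kcal/mol. Counted over 74 of the class's steps, the correction has a median of +1.0 kcal/mol; the middle four fifths reach from +0.7 kcal/mol to +1.7 kcal/mol; the step told here lies inside that range. Add 1.0 kcal/mol to a further step's electronic barrier to estimate its barrier with zero-point energy; of the class's counted steps at least four in five lay within the margin, 0.7 kcal/mol. This step's own sum, 8.0 kcal/mol, misses the computed 8.1 kcal/mol by 0.1 kcal/mol: inside the margin.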